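What happens to the bonds in `c1(c(C(N)=O)c(N)sc1C(N(c1[c:8]c(C)c(cc1)F)C[CH:2]=[CH2:5])=O)C>>[c:8]12c(N(C[CH:2][CH2:5]2)C(=O)c2sc(N)c(C(N)=O)c2C)ccc(F)c1C`, and how high does the barrier lie?

Take the bonds as drawn: C5-C8 forms, and C5-C2 becomes a single bond. Now look at what sits on and around those atoms. C8 is the ring carbon drawn as the radical centre in the reactant. It stands between the ring carbon that bears the methyl group and the ring carbon that bears the amide nitrogen. C5 is the terminal methylene carbon of the allyl group. C2 is the inner carbon of that group, joined through a methylene group to the same nitrogen. In the product, the radical centre is drawn on C2. As drawn, the step is a six-membered ring closure by an aryl radical onto an allyl group.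

So what should we ask of the transition state? How close are C5 and C8 there, and how long is C5-C2 compared with the reactant? The reactant has C5-C2 at 1.32 Å at the path's start. The saddle point shows C5-C8 at 2.33 Å at the transition state and a C5-C2 distance of 1.35 Å at the saddle. The optimised product has C5-C8 of length 1.51 Å at the path's product end and a C5-C2 distance of 1.49 Å at the path's end.

Now the energies: how high is the barrier, and where does the step finish? For these numbers, gas-phase free energy (low modes after Grimme, at 298 K and 1 atm) is meant, counted from the reactant-side minimum. The energies and coordinates are those of OrbMol v2 (a neural network potential). The calculation gives this ring closure a 4.4 kcal/mol barrier. For the step as a whole, there is a reaction energy of -37.9 kcal/mol between the path's two minima. One starting conformer stands behind the barrier. The potential stands in for ωB97M-V/def2-TZVPD.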